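In the reaction `CCC/[CH:8]=[CH:9]/[O:4][CH2:7][C:5]#[CH:2]>>CCC[C@H:8]([CH:2]=[C:5]=[CH2:7])[CH:9]=[O:4]`, which bonds change, between which atoms, and what does each reacting atom bear on either side?

The bonds change in a ring of six reacting atoms at the saddle point, running C8, C9, O4, C7, C5, C2 and closing between C2 and C8. As drawn, from left to right, this step is a propargyl Claisen-type [3,3]-sigmatropic rearrangement to an allene.

The reactant is an open-chain ether, and O4 joins its two carbon arms. One arm is an alkene: C9 is bonded to O4 and bears one hydrogen, and C8, the other alkene carbon, bears one hydrogen and a propyl chain. The double bond is drawn trans, with the propyl chain and O4 on opposite sides of C8-C9. The other arm is a propargyl group: C7 is a methylene carbon bonded to O4 and to C5, and C5 is joined by a triple bond to C2, a terminal carbon bearing one hydrogen. The chain of reacting atoms has C8 and C2 as its two ends.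

One bond forms and one breaks. C8-C2 forms, a new carbon-carbon bond between the alkene end and the alkyne end. O4-C7 breaks, leaving O4 bonded to C9 alone. Four further bonds change order. C9-O4 rises to a double bond, C7-C5 rises to a double bond, C8-C9 drops to a single bond, and C5-C2 drops to a double bond.

The product is an open-chain aldehyde with O4 as the carbonyl oxygen on C9, and C2, C5 and C7 form an allene with C7 as its methylene end. C8 now bears four different groups: a hydrogen, the propyl chain, the aldehyde carbon C9 and the allene carbon C2, and it is drawn as a stereocentre of one configuration.

Counted from the reactant at its lowest located minimum; in this class one molecule passes through the saddle point; all at B3LYP-D3(BJ)/def2-SVP, geometries and harmonic frequencies too, as an ideal gas at 298.15 K and 1 atm. The Gibbs free energy of activation is the electronic barrier plus the changes in zero-point energy and thermal enthalpy, plus the entropy term, which is minus the temperature times the change in entropy. 26.8 kcal/mol in electronic energy, 25.9 kcal/mol in free energy: a correction of -0.9 kcal/mol. Over 177 counted reactions of the class: a median of -0.6 kcal/mol, -1.4 kcal/mol to +0.5 kcal/mol for four in five; here it lies inside that range. Taking 0.6 kcal/mol off the electronic barrier of each of these reactions gave the one in free energy to within 1.1 kcal/mol in at least four cases in five: the margin to keep. Here: 26.2 kcal/mol with the median correction, 25.9 kcal/mol by the calculation: 0.3 kcal/mol apart, inside the margin.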